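Which bonds have to be made and broken in `C[C@@H]1[CH2:1][C@@H:3]1[C@@H:5](C)[OH:9]>>C[C@@H]1[CH2:1][C@@H:5](C)[CH:3]1[OH:9]`?

In this step, as in every member of its class, a carbon-carbon bond forms, a carbon-oxygen bond forms, a carbon-carbon bond breaks and a carbon-oxygen bond breaks; the members are steps that start from one molecule, all from two public data sets and recomputed here. The sorting looks at the changing bonds and at which of them share an atom, at nothing beyond in the molecule; the members hold up to 10 non-hydrogen atoms.

By label, C5-C1 forms and O9-C3 forms, and C3-C1 breaks and C5-O9 breaks. The reactant is a cyclopropane with a side chain. Its three ring atoms are C1, a methylene carbon; C3, which carries one hydrogen; and a third carbon that bears a methyl group and is bonded to both C1 and C3. The side chain stands on C3 and begins at C5, which carries a methyl group, a hydrogen and the hydroxyl oxygen O9. This makes the molecule a secondary alcohol. At the saddle point, C1, C3, O9 and C5 are the reacting atoms, and they form a ring of four atoms. The product is a cyclobutanol. The new C5-C1 bond places C5 in a carbocycle of four carbons: C1, C5, C3 and the carbon with the methyl group from the old ring. Through the new O9-C3 bond, C3 now bears the hydroxyl group, and C5 bears a methyl group and a hydrogen.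

One level throughout, B3LYP-D3(BJ)/def2-SVP, gas phase, geometries and harmonic frequencies included; in this class one molecule passes through the saddle point; each barrier is taken from the minimum at the reactant end of the path. To the electronic barrier is added the change in zero-point energy, the energy that a molecule's vibrations keep even at absolute zero. This step's barrier is 89.3 kcal/mol in electronic energy and 85.4 kcal/mol with zero-point energy: a correction of -3.9 kcal/mol. Among 92 steps of this class the correction runs from -5.2 kcal/mol to -3.1 kcal/mol in four cases of five, with -4.3 kcal/mol as its median; the step told here lies inside that range. On a further step of the class take 4.3 kcal/mol off the electronic barrier and keep a margin of 1.2 kcal/mol: that held in at least four of five counted steps. Checked on this step itself: 85.0 kcal/mol from the rule, 85.4 kcal/mol from the calculation, a distance of 0.4 kcal/mol, inside the margin.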